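`COC(=O)[CH:1]=[N+:6]=[N-:5].C[C:2]#[C:9]c1ccoc1`

I start with what is drawn. C1 carries the ester group and one hydrogen, and it is bonded to N6, with N5 at the end of the chain. C2 carries a methyl group. C9 carries the furan ring. Here is the reaction: `COC(=O)[CH:1]=[N+:6]=[N-:5].C[C:2]#[C:9]c1ccoc1>>COC(=O)[C@@H:1]1[N:6]=[N:5][C:9](c2ccoc2)=[C:2]1C`.

As drawn, from left to right, this step is a 1,3-dipolar cycloaddition of a diazo compound to an alkyne.

I read the changes off the drawing. C1-C2 forms and N5-C9 forms, so a ring of five atoms closes. C1-N6 is double on the left and single on the right. C2-C9 is triple on the left and double on the right.

How high is the climb? I have a forecast to lay out here. The forecaster reasoned that an internal alkyne with an aryl group would be a sluggish dipolarophile. It reasoned that both substituents would have to bend out of line. That distortion should cost a fair amount.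

What about the energy released? The forecaster expected a strongly exothermic step. It reasoned that a carbon-carbon pi bond and one unit of the diazo pi system would give way to two new single bonds. It expected lost conjugation between the furan ring and the alkyne to temper this somewhat, along with the substituted ring corner, but it was mistaken about that loss, since the furan ring stays conjugated with the C2-C9 double bond in the product.

Now I need a number. Here the level is ωB97M-V/def2-TZVP//B3LYP-D3(BJ)/def2-SVP in the gas phase, energies are told in electronic energy and a barrier is measured from the separated molecules, save where something else is named. The calculation gives a barrier of 21.6 kcal/mol at ωB97M-V/def2-TZVP//B3LYP-D3(BJ)/def2-SVP in the gas phase, in electronic energy, above the separated molecules. The blind forecast of 23.0 kcal/mol for the barrier in electronic energy above the separated molecules at ωB97M-V/def2-TZVP//B3LYP-D3(BJ)/def2-SVP in the gas phase turned out 1.4 kcal/mol too high, which counts as a hit.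

That is one kind of energy, and I go on to the next. Zero-point energy comes in with a barrier of 22.6 kcal/mol at ωB97M-V/def2-TZVP//B3LYP-D3(BJ)/def2-SVP in the gas phase, in electronic energy with zero-point energy, above the separated molecules. Enthalpy brings a barrier of 22.2 kcal/mol at ωB97M-V/def2-TZVP//B3LYP-D3(BJ)/def2-SVP in the gas phase, in enthalpy, above the separated molecules. Free energy brings a barrier of 35.0 kcal/mol at ωB97M-V/def2-TZVP//B3LYP-D3(BJ)/def2-SVP in the gas phase, in free energy (harmonic, 1 atm), above the separated molecules. With the low modes after Grimme I have a barrier of 36.2 kcal/mol at ωB97M-V/def2-TZVP//B3LYP-D3(BJ)/def2-SVP in the gas phase, in free energy (low modes after Grimme, 1 atm), above the separated molecules.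

One choice remains. A standard state is the reference concentration of each dissolved molecule at which a free energy is counted. The harmonic treatment now has a barrier of 33.1 kcal/mol at ωB97M-V/def2-TZVP//B3LYP-D3(BJ)/def2-SVP in the gas phase, in free energy (harmonic, 1 M), above the separated molecules. The Grimme treatment arrives at a barrier of 34.3 kcal/mol at ωB97M-V/def2-TZVP//B3LYP-D3(BJ)/def2-SVP in the gas phase, in free energy (low modes after Grimme, 1 M), above the separated molecules.

Where does the step lead? The path ends with a -41.6 kcal/mol reaction energy at ωB97M-V/def2-TZVP//B3LYP-D3(BJ)/def2-SVP in the gas phase, in electronic energy, between the minima at the two ends of the path. The geometry level has a -35.7 kcal/mol reaction energy at B3LYP-D3(BJ)/def2-SVP in the gas phase, in electronic energy, between the minima at the two ends of the path. The relaxed molecules give a -47.9 kcal/mol reaction energy at ωB97M-V/def2-TZVP//B3LYP-D3(BJ)/def2-SVP in the gas phase, in electronic energy, between the separate, relaxed molecules of the two sides. On the reaction energy, the blind forecast of -33.0 kcal/mol for the reaction energy in electronic energy between the separate, relaxed molecules of the two sides at ωB97M-V/def2-TZVP//B3LYP-D3(BJ)/def2-SVP in the gas phase turned out 14.9 kcal/mol too high.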